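At the reactant end of the path, before any bond has started to change, two separate molecules are present: `C=CCB1OCCO1` and `CC=O`. The reaction as drawn, with labels on the reacting atoms, is `C1CO[B:2]([CH2:3][CH:8]=[CH2:4])O1.C[CH:6]=[O:7]>>C[C@@H:6]([CH2:4][CH:8]=[CH2:3])[O:7][B:2]1OCCO1`. The step drawn here, read from left to right, is an allylboration of an aldehyde.

The boron compound is a cyclic ester. B2 carries two ring oxygen atoms, and an ethylene bridge links these two oxygens, so boron stands in a ring of five atoms. The third neighbour of B2 is the methylene carbon C3 of an allyl group. C3 is bonded to the methine carbon C8, and C8 is doubly bonded to the terminal methylene carbon C4. Apart from their neighbours in the chain, C3, C8 and C4 bear only hydrogen. The second molecule is acetaldehyde. Its carbonyl carbon C6 bears a methyl group and one hydrogen and is doubly bonded to O7, which has no other neighbour. At the reacting atoms, then, the substituents beyond hydrogen are the methyl group on C6 and the two ring oxygens on B2.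

Read from left to right, the drawing demands six changes. The C4-C6 bond forms, joining the alkene end of the allyl group to the carbonyl carbon. The B2-O7 bond forms, joining the carbonyl oxygen to boron. The C3-B2 bond breaks, releasing the allyl group from boron. Two bonds thus form and one breaks. The other three bonds stay in place and change their order: C8-C3 rises to a double bond, C4-C8 drops to a single bond, and O7-C6 drops to a single bond. The reacting atoms run in the sequence B2, C3, C8, C4, C6, O7, and at the saddle point they form a ring of six atoms with the shape of a boat.

In the product, the allyl group is attached to C6 through C4, and its double bond lies between C8 and C3, which makes C3 the new terminal methylene carbon. C6 bears four different groups, namely the methyl group, one hydrogen, O7 and C4, and it is drawn with a defined configuration. O7 links C6 to B2. Boron keeps its ring of five atoms and has three oxygen neighbours.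

A bond's progress is the share made of its change in Wiberg bond order from end to end of the path; the energies, electronic, in the gas phase, at B3LYP-D3(BJ)/def2-SVP, count from the complex of the two partners. The step has a barrier of 15.0 kcal/mol and a reaction energy of -32.4 kcal/mol. The saddle point has C4-C6 at 2.22 Å (bond order 0.34), B2-O7 at 1.51 Å (bond order 0.75) and C3-B2 at 1.79 Å (bond order 0.63). 45%: so far, on the mean, the three forming and breaking bonds have come at the saddle point; over 67 steps of the class, computed alike, the median is 38%, and the middle eight tenths run from 29% to 45%: this step lies at the upper edge of that span. Up to a reaction energy of -36.4 kcal/mol, their median, these steps make up the more downhill half, with saddle points at a median of 34%; the other half at 43%: in this class the bonds have come less far at the saddle points of the more downhill steps; this step is of the less downhill half. Its class beside two others computed alike, in the order of their median reaction energies; each gives that median and the median of how far the bonds have come at the saddle points: this step's own class, 67 steps: -36.4 kcal/mol, 38%; 142 steps of the kind a loss of carbon dioxide from a beta-lactone ([2+2] cycloreversion to an alkene): -14.7 kcal/mol, 59%; 90 steps of the kind a retro-Diels-Alder loss of an alkyne from a 7-oxanorbornadiene to a furan: +11.2 kcal/mol, 60%.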